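`CC(=O)O[C:4]([CH:5]=[CH2:8])=[CH2:9].C[N:6]=[O:7]>>CC(=O)O[C:4]1=[CH:5][CH2:8][N:6](C)[O:7][CH2:9]1`

`C[C:4]([CH:5]=[CH2:8])=[CH2:9].C[N:6]=[O:7]>>C[C:4]1=[CH:5][CH2:8][N:6](C)[O:7][CH2:9]1`

One class holds both reactions shown: taken from left to right as drawn, either one is a hetero-Diels-Alder reaction of a diene with a heterodienophile.

One group separates the two drawings: the acetoxy member carries an acetoxy group on C4, joined through its ester oxygen, and the methyl member carries a methyl group on that same carbon. Each left-hand side holds two molecules: a diene whose chain runs C9, C4, C5, C8, with double bonds C4-C9 and C8-C5, and nitrosomethane, with its double bond N6-O7. Each right-hand side holds one molecule, built on a six-membered ring of C4, C5, C8, N6, O7 and C9. In both reactions the right-hand side has two new bonds, C8-N6 and C9-O7. C4-C9 drops to a single bond, C8-C5 drops to a single bond, N6-O7 drops to a single bond, and C5-C4 rises to a double bond. On the left-hand side the changed group sits on C4, an atom whose bonds change, one bond from C9, where a new bond forms. On the right-hand side its carbon C4 is a ring atom and one end of the double bond to C5, with C9 as its other ring neighbour.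

One definition serves both members: right-hand side less left-hand side, taken between the separate, relaxed molecules of the two sides; which member has the lower, that is the more negative, reaction energy is said only for differences above 1.0 kcal/mol; neither the level nor the medium changes: each number is a reaction energy at B3LYP-D3(BJ)/def2-SVP in the gas phase; structures are not part of the comparison: reactants and products are those of B3LYP-D3(BJ)/def2-SVP, and so are the harmonic frequencies; the conditions behind a free energy are an ideal gas at 1 atm for each molecule, and 298.15 K; both reactions join two molecules into one; the entropy lost with the free motion of two molecules enters only the free energy, with a plus sign.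

Taken in electronic energy, the reaction energy is -36.7 kcal/mol in the acetoxy member's case and -37.2 kcal/mol in the methyl member's, 0.5 kcal/mol from each other: no lower member is named.

In free energy, -17.2 kcal/mol is computed as the reaction energy of the acetoxy member, -18.5 kcal/mol as that of the methyl member; the difference comes to 1.3 kcal/mol, and the lower value belongs to the methyl member.

Run the methyl member's reaction forwards and the acetoxy member's backwards, on paper: the energy of that exchange is the methyl member's reaction energy less the acetoxy member's.

The step from electronic energy to free energy changes the reaction energy of the acetoxy member by +19.5 kcal/mol and that of the methyl member by +18.7 kcal/mol: the difference goes from -0.5 kcal/mol to -1.3 kcal/mol, a change of 0.8 kcal/mol.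

For this class the count runs over 479 pairs, which draw on 470 reactions: one reaction energy shifts by 18.9 kcal/mol and a pair's difference by 0.3 kcal/mol (median sizes); in eight pairs out of ten the difference changes by 0.7 kcal/mol at most; a lower member is named in electronic energy in 337 pairs; in free energy that member stays lower in 317, gives way in none, and the call is too close in 20; this pair is one of the pairs counted for the class.

On a further pair from this class, the difference in free energy can be put equal to the one in electronic energy, a rule that is off by 0.7 kcal/mol or less eight times out of ten; the ranking is kept in 317 of 337 ranked pairs; for a single reaction energy the median shift is 18.9 kcal/mol: at least twice a difference's 0.3 kcal/mol; the accuracy of the harmonic treatment is not what these counts test.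

In this pair the difference changes by 0.8 kcal/mol, outside the rule's 0.7 kcal/mol; no ranking can be given in electronic energy; in free energy the methyl member is the lower.

How often such an estimate holds was counted on some computed cases of the class; for further cases it may hold less often.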